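The drawing comes first: `C[C:1](C)=[CH2:5].C=[CH:4][N:3](C)C>>C=[CH:4][C:1](C)(C)[CH2:5][N:3](C)C`. The forecaster thought at once of an exchange among four atoms. I check that thought against the drawing and read off what is there. N3 carries two methyl groups and sits on C4. C4 keeps its double bond to the terminal carbon on both sides of the arrow. In the other molecule, C1 and C5 share a double bond. C1 carries two methyl groups, and C5 is a bare methylene end. Now I go through the changes. N3-C4 breaks. C4-C1 forms. N3-C5 forms. C1-C5 drops to a single bond. Two new bonds form and one breaks, and the reacting atoms N3, C4, C1 and C5 make a ring of four atoms at the transition state.

I pick up the forecaster's line of thought from there. The forecaster reasoned that this was an addition of a sigma bond across a pi bond, between two closed-shell partners. It reasoned that the orbitals could not overlap favorably all the way round such a ring. The forecaster argued that no cyclic shortcut would open, since the vinyl pi bond on C4 would be retained. The substituents should do little to rescue this. The forecaster thought that the nitrogen lone pair would be delocalized toward the vinyl carbon. That should make N3-C4 stronger and more reluctant to break. The forecaster concluded that all of this would go into the barrier. N3-C4 should be stretched at the saddle point, and N3-C5 should still be long there. The forecaster expected the two nitrogen bonds to come out close to each other in length. The forecaster judged that the transition state would sit midway along the path.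

I stop there and open the calculation. I name the two molecules before anything else. Partner A is `C=[CH:4][N:3](C)C`, which bears N3 and C4, and partner B is `[CH2:5]=[C:1](C)C`, which bears C1 and C5.

One convention I fix here: energies are given in electronic energy at B3LYP-D3(BJ)/def2-SVP in the gas phase, unless something else is named, and a barrier is counted from the separated molecules.

Orbitals come next. The calculation places the HOMO of partner A at -5.3 eV and the LUMO of partner B at 0.5 eV. For the opposite pairing it has the HOMO of partner B at -6.7 eV and the LUMO of partner A at 1.1 eV. The gap from the HOMO of partner B to the LUMO of partner A, 7.8 eV, is larger than the gap from the HOMO of partner A to the LUMO of partner B, 5.8 eV.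

Now I want the height of the climb, split by partner. The electronic distortion energy of partner A at B3LYP-D3(BJ)/def2-SVP in the gas phase, 20.8 kcal/mol, and that of partner B, 19.8 kcal/mol, are about the same. The 20.8 kcal/mol of electronic energy to distort partner A, the 19.8 kcal/mol of electronic energy to distort partner B and the electronic interaction energy of 19.4 kcal/mol between them add up to the barrier of 60.0 kcal/mol in electronic energy above the separated molecules at B3LYP-D3(BJ)/def2-SVP in the gas phase. The blind forecast of 55.0 kcal/mol for the barrier in electronic energy above the separated molecules at B3LYP-D3(BJ)/def2-SVP in the gas phase was 5.0 kcal/mol too low.

I move on to the geometry and take one bond at a time. For the new bond at nitrogen I note N3-C5 at 1.44 Å at the product end of the path, then N3-C5 at 1.70 Å at the transition state. The forecast of 2.10 Å for N3-C5 was 0.40 Å too long.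

The old bond at nitrogen is my next stop. I note N3-C4 at 1.38 Å at the reactant end of the path, then N3-C4 at 1.52 Å at the transition state. The forecast of 2.00 Å for N3-C4 was 0.48 Å too long. I put the two side by side. N3-C4 at the transition state, 1.52 Å, is shorter than N3-C5, 1.70 Å.

The carbon-carbon bond that forms completes the ring. The optimised saddle point has C4-C1 at 2.12 Å at the transition state, and I set beside it C4-C1 at 1.51 Å at the product end of the path.

Lengths alone leave me short of the electrons, so I turn to those. Here the bond orders are of Wiberg's kind, in the IAO basis and the charges are IAO charges. Which way does charge move between the partners? Partner A has given up 0.14 e of charge at the transition state, and partner B has taken up 0.14 e of charge at the transition state. I check this atom by atom. For N3 I pair a charge of -0.16 e on N3 at the reactant end of the path with a charge of -0.02 e on N3 at the transition state. For C1 I pair a charge of 0.06 e on C1 at the reactant end of the path with a charge of -0.15 e on C1 at the transition state.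

The last question is how far each bond has come at the saddle point. I take them one by one. N3-C5 stands at 65% of its change in bond order. C4-C1 stands at 37% of its change in bond order. N3-C4 stands at 25% of its change in bond order. N3-C5 is further along than N3-C4 at the transition state. The three forming and breaking bonds have made 43% of their change in bond order on average at the transition state. The blind forecast that the transition state would be central holds: the saddle point is central.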